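`CC(C)[C@@H:1]([CH:9]=[CH2:2])[N+:7](C)(C)[O-:8]>>CC(C)/[CH:1]=[CH:9]\[CH2:2][O:8][N:7](C)C`

`CCOC(=O)[C@H:1]([CH:9]=[CH2:2])[N+:7](C)(C)[O-:8]>>CCOC(=O)/[CH:1]=[CH:9]\[CH2:2][O:8][N:7](C)C`

As drawn, from left to right, either reaction is a [2,3]-Meisenheimer rearrangement of an allylic amine oxide.

The single change between the two structures is the group on C1: an isopropyl group in the isopropyl member, an ethoxycarbonyl group in the ethoxycarbonyl member. In the isopropyl member, the branching carbon of that group is bonded to C1; in the ethoxycarbonyl member, the carbonyl carbon of the ester is. C1 is itself a reacting atom, so the changed group stands directly on an atom that loses a bond. The rest of each reactant is the same. C1 carries one hydrogen, the vinyl unit made up of C9 and the terminal carbon C2, and the positively charged nitrogen N7. This nitrogen bears two methyl groups and the negatively charged oxygen O8. In both reactions, C2-O8 forms and C1-N7 breaks. C9-C1 rises to a double bond, and C2-C9 drops to a single bond. Each product is a neutral hydroxylamine ether: N7 keeps its two methyl groups and O8, and O8 now also bears the methylene carbon C2. The alkene of each product is drawn Z and carries the changed group on C1.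

A barrier means, for both members, the height above the reactant at its lowest located minimum; the barriers are given at B3LYP-D3(BJ)/def2-SVP, in the gas phase, all of them; both kinds of energy rest on the geometries computed at B3LYP-D3(BJ)/def2-SVP, and the harmonic frequencies are computed there too; no lower barrier is named where the two lie within 1.0 kcal/mol; for the free energies every molecule counts as an ideal gas at 1 atm and 298.15 K. For the isopropyl member the barrier in electronic energy is 15.0 kcal/mol, for the ethoxycarbonyl member it is 6.7 kcal/mol: the ethoxycarbonyl member has the lower barrier, by 8.3 kcal/mol. In free energy the barrier is 13.7 kcal/mol for the isopropyl member and 6.6 kcal/mol for the ethoxycarbonyl member; the ethoxycarbonyl member's is the lower by 7.1 kcal/mol. With the change of the kind of energy the isopropyl member's barrier moves by -1.3 kcal/mol and the ethoxycarbonyl member's by -0.1 kcal/mol; the gap between the two, counted as the ethoxycarbonyl member's barrier less the isopropyl member's, changes from -8.3 kcal/mol to -7.1 kcal/mol, by 1.2 kcal/mol. With 196 pairs of 103 reactions of this class counted, barriers move by 1.2 kcal/mol in the median, gaps by 0.6 kcal/mol, each taken without its sign; in eight of ten pairs the gap moves by 1.0 kcal/mol at most; where the gap is called in electronic energy, in 110 pairs, the order holds in free energy in 94, turns in none and is too close to call in 16; this pair is one of those counted. As for a further pair of this class, the gap in electronic energy stands for the gap in free energy, give or take 1.0 kcal/mol in eight cases of ten; a single barrier is another matter: its median move, 1.2 kcal/mol, is at least twice the gap's, 0.6 kcal/mol; these numbers are on the change of the kind of energy alone, not on how true the harmonic treatment is. For this pair the gap's move is 1.2 kcal/mol: beyond the 1.0 kcal/mol that covers eight cases of ten; and the order stands: the lower barrier is the ethoxycarbonyl member's in electronic energy and in free energy.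

How often such an estimate holds was counted on some computed cases of the class; for further cases it may hold less often.

B3LYP-D3(BJ)/def2-SVP puts the electronic barriers too low: on the same geometries ωB97M-V/def2-TZVP gives 25.3 kcal/mol for the isopropyl member and 15.0 kcal/mol for the ethoxycarbonyl member.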